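The question is which bonds change in `COC(=O)[C@@:6]12C[C@H](C(=O)C(F)(F)F)[C@@H:9]([CH:7]=[CH:1]1)[O:5][C:2]2=O>>COC(=O)[C:6]1=[CH:1][CH:7]=[CH:9][C@@H](C(=O)C(F)(F)F)C1.O=[C:2]=[O:5]`, and how high the barrier of this step is.

In the reactant `COC(=O)[C@@:6]12[CH:1]=[CH:7][C@@H:9]([O:5][C:2]1=O)[C@@H](C(=O)C(F)(F)F)C2`, the bridgehead C6 carries a methyl ester group and is bonded to the alkene carbon C1, to the lactone carbonyl carbon C2 and to a methylene group. The other bridgehead, C9, bears one hydrogen and is bonded to the lactone oxygen O5, to the alkene carbon C7 and to a ring carbon that carries a trifluoroacetyl group. That ring carbon is also bonded to the methylene group. Three bridges of two atoms each therefore join C6 and C9: the alkene unit C1-C7, the lactone unit O5-C2, and the saturated two-carbon unit.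

As drawn, from left to right, this step is a retro-Diels-Alder loss of carbon dioxide from the bicyclic adduct of a 2-pyrone and an alkene.

Two bonds break, C6-C2 and C9-O5, and both of them tie the lactone bridge to the bridgeheads. The bridge leaves as carbon dioxide `O=[C:2]=[O:5]`, in which O5-C2 rises to a double bond. In the ring that remains, C6-C1 rises to a double bond, C7-C9 rises to a double bond, and C1-C7 drops to a single bond. The product `COC(=O)[C:6]1=[CH:1][CH:7]=[CH:9][C@@H](C(=O)C(F)(F)F)C1` is a six-membered carbocycle in which C6 is an alkene carbon bearing the methyl ester group, and C9 is an alkene carbon bonded to the carbon with the trifluoroacetyl group.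

Both barriers are electronic energies in the gas phase, counted from the reactant at its lowest located minimum, on geometries from B3LYP-D3(BJ)/def2-SVP.

At M06-2X/def2-TZVP this step's barrier is 36.9 kcal/mol, at ωB97M-V/def2-TZVP 36.6 kcal/mol: a move by -0.3 kcal/mol.

Of its class 244 steps are computed alike: for them that move has a median of -0.5 kcal/mol, and eight of ten lie between -0.7 kcal/mol and -0.2 kcal/mol: this step lies inside that span.

What carries over to a next step computed alike is the barrier at M06-2X/def2-TZVP plus the class's median, with an allowance of 0.3 kcal/mol, as an estimate of the barrier at ωB97M-V/def2-TZVP: in the class itself that held for eight of ten or more of the steps.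

Taken as it is, this step's barrier at M06-2X/def2-TZVP misses the one at ωB97M-V/def2-TZVP by 0.3 kcal/mol; the sum with the median, 36.4 kcal/mol, is 0.2 kcal/mol off, within the allowance.

This step is itself among the 244 steps counted.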